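In the reaction `C/[N+:2]([CH2-:4])=[CH:8]\[C:5](C)=O.COC[C:9]#[C:3]C>>COC[C:9]1=[C:3](C)[CH2:4][N:2](C)[C@@H:8]1[C:5](C)=O`, an acetyl group sits on the reacting carbon C8 and a methyl group on N2, next to the reacting carbon C4, while a methyl group and a methoxymethyl group sit on the alkyne carbons C3 and C9.

As drawn, from left to right, this step is a 1,3-dipolar cycloaddition of an azomethine ylide to an alkyne.

The azomethine ylide has a methylene end, C4, which carries the formal negative charge, and a methine end, C8, doubly bonded to N2, which carries the formal positive charge. The alkyne is an unsymmetrical internal alkyne, with C9-C3 drawn as its triple bond. Two bonds form in the same step: C8-C9 links the acetyl-bearing end of the ylide to the methoxymethyl-bearing alkyne carbon, and C4-C3 links the methylene end to the methyl-bearing alkyne carbon. The product contains a new five-membered ring of N2, C4, C3, C9 and C8, with C9-C3 as its double bond. N2 is a neutral ring nitrogen with single bonds only, and C8 is a stereocentre bearing one hydrogen and the acetyl group.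

Gas phase, electronic energies, barriers from the separated molecules; the geometries come from B3LYP-D3(BJ)/def2-SVP.

+3.1 kcal/mol: by so much this step's barrier moves from B3LYP-D3(BJ)/def2-SVP, 2.1 kcal/mol, to ωB97M-V/def2-TZVP, 5.2 kcal/mol.

The moves of 209 steps computed alike in its class have the median +2.8 kcal/mol; the middle eight tenths reach from +1.9 kcal/mol to +3.7 kcal/mol: this step lies inside that span.

For a next step computed alike, put the ωB97M-V/def2-TZVP barrier at the B3LYP-D3(BJ)/def2-SVP barrier plus the class's median, allowance 0.9 kcal/mol: it held in eight of ten or more of these steps.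

This step's own barriers, 2.1 kcal/mol at B3LYP-D3(BJ)/def2-SVP and 5.2 kcal/mol at ωB97M-V/def2-TZVP, differ by 3.1 kcal/mol; counting the median in, the sum is 4.9 kcal/mol, the distance 0.3 kcal/mol: within the allowance.

This step belongs to the 209 steps counted.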